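The bonds to be made in `COC(=O)[N-:7]/[N+:4](C)=[N:8]/C.CC(=O)[C:3]#[CH:5]>>COC(=O)[N:7]1[N:4](C)[N:8](C)[C:3](C(C)=O)=[CH:5]1` are N8-C3 and N7-C5, and none has to be broken outright. As drawn, from left to right, this step is a 1,3-dipolar cycloaddition of an azimine to an alkyne. The left-hand molecule is an open chain of three nitrogens, N7, N4 and N8. N7 carries the formal negative charge and a methoxycarbonyl group, N4 carries the formal positive charge and a methyl group, and N8 carries a methyl group and is double-bonded to N4. Its partner is a ketone with a triple bond: C3 and C5 share that triple bond, C3 carries the acetyl group and C5 carries a hydrogen. On the right stands a single neutral molecule, a five-membered ring of three nitrogens and two carbons. The new bond N8-C3 joins the methyl-bearing end of the chain to the acetyl-bearing carbon, and the new bond N7-C5 joins the end with the methoxycarbonyl group to the hydrogen-bearing carbon. N8-N4 drops to a single bond. C3-C5 is a double bond in the product, and the two formal charges are gone. The methyl groups on N4 and N8 stand on neighbouring ring atoms, as do the methyl group on N8 and the acetyl group on C3. Each reaction energy is taken between the separate, relaxed molecules of the two sides; electronic energies in the gas phase are used throughout; the geometries come from B3LYP-D3(BJ)/def2-SVP and stay the same at both levels. The reaction energy of this step is -67.8 kcal/mol at M06-2X/def2-TZVP, -69.6 kcal/mol at ωB97M-V/def2-TZVP, a shift of -1.8 kcal/mol. Within the class, over 413 counted steps, the same change of level shifts the reaction energy by -2.8 kcal/mol in the median, by -3.7 kcal/mol to -1.8 kcal/mol in eight of ten; among those counted, this step lies at the upper end of that span. On a further step of the class, take 2.8 kcal/mol off the value at M06-2X/def2-TZVP, and the result estimates that step's reaction energy at ωB97M-V/def2-TZVP, usually to within 1.0 kcal/mol, that span's farthest reach from its median; such a margin covers the move from one level to the other and says nothing of the error left at the second. On this step: -67.8 kcal/mol less 2.8 kcal/mol gives -70.6 kcal/mol, against -69.6 kcal/mol at ωB97M-V/def2-TZVP, 1.0 kcal/mol away, inside the margin.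

How often such an estimate holds was counted on some computed cases of the class; for further cases it may hold less often.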